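The reaction as drawn is `c1(Cl)ccc(C(c2ccc(Cl)cc2F)(c2cccnc2)[OH:1])c(F)c1.CN(C)c1cc[n+:8]([C:2](=O)C)cc1.C(C)(=O)[O-:3]>>[O:1]([C:2](=O)C)C(c1cnccc1)(c1ccc(cc1F)Cl)c1c(cc(cc1)Cl)F.O=C([OH:3])C.CN(c1cc[n:8]cc1)C`. In the substrate, O1 carries H1 and stands on a tertiary carbon that bears a pyridine ring and two benzene rings, each of these two with one fluorine and one chlorine. In the acetyl dimethylaminopyridinium, the acetyl carbon C2 is bonded to the ring nitrogen N8, which has the formal positive charge, and a dimethylamino group stands on the same ring. The acetate has its formal negative charge on O3. O1-C2 forms and H1-O3 forms, while C2-N8 breaks and O1-H1 breaks. The products are an ester, acetic acid and the neutral pyridine.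

The drawing shows an acyl transfer from an acyl pyridinium ion to an alcohol, with a carboxylate taking the proton.

The forecaster was shown the drawings, the bonds that change, the method and what was asked, but no number. The forecaster pictured one transition state with a tetrahedral carbon at its centre. The forecaster reasoned that the reactants in the gas phase should be a tight ion pair, and that giving up part of this electrostatic stabilisation should raise the barrier. The forecaster argued that the rings of the substrate would make the hydroxyl group more acidic and O1 a weaker nucleophile. The forecaster thought that the tertiary centre would hinder approach to C2. The dimethylamino group was thought to stabilise the pyridinium and to make it a less eager leaving group. The forecaster concluded with one estimate for the barrier. The forecaster expected the proton to be largely transferred at the saddle point. The forecaster reasoned that the resulting alkoxide should be bonded substantially to C2. The O1-C2 distance should then be only moderately longer than a tetrahedral carbon-oxygen bond. The forecaster judged that C2-N8 should be stretched from its ordinary length, since the pyridinium nitrogen should be a good leaving group from a tetrahedral carbon.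

The source of both geometries and energies is a neural network potential, OrbMol v2. The potential aims to copy ωB97M-V/def2-TZVPD. A small network taught on like steps at the potential's target DFT level adjusted the electronic energies and left the geometries unchanged. Barriers are counted from the minimum on the reactant side, in gas-phase electronic energy; at the start of the path the molecules lie together as one complex.

For the height of this step, the calculation yields a barrier that comes to 7.5 kcal/mol. The blind guess of 14.0 kcal/mol for the barrier proved 6.5 kcal/mol too high. Across the step there is an energy change of -12.8 kcal/mol between the minima at either end, with the products together as one complex. The start is one located arrangement of the partners, in one conformer, which need not be the lowest.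

Now the proton. The computed structures have O1-H1 at 1.02 Å in the path's first minimum and O1-H1 measuring 1.48 Å in the transition structure. Its new partner shows H1-O3 at 1.05 Å in the transition state and H1-O3 measuring 0.98 Å at the end of the path. The Wiberg bond orders were taken from GFN2-xTB. The two bonds to H1 carry an O1-H1 bond order of 0.17 at the saddle point and an H1-O3 bond order of 0.66.

The new carbon-oxygen bond comes next, with an O1-C2 bond order of 0.34. Its lengths are O1-C2 measuring 1.38 Å in the path's last minimum and O1-C2 measuring 1.99 Å at the transition state. The forecast of 1.65 Å for O1-C2 was 0.34 Å too short.

The bond to the pyridine nitrogen has a C2-N8 bond order of 0.82. Its lengths are C2-N8 measuring 1.47 Å at the start of the path and C2-N8 measuring 1.53 Å at the saddle point. The guess of 1.85 Å for C2-N8 ended up 0.32 Å too long. Electronic energies hold no zero-point energy, and a hydrogen moves in this step. At the end of this path the pyridine has left the carbon; a shallow tetrahedral adduct on the way is not ruled out at the reference level.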